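Which groups sit on the reacting atoms? The step as drawn is `c1ccc([C:2]#[N+:3][S-:7])cc1.C[C:4](CC#N)=[CH2:1]>>C[C@:4]1(CC#N)[S:7][N:3]=[C:2](c2ccccc2)[CH2:1]1`. One molecule has a phenyl group on C2, and N3 links C2 to the terminal S7. In the other, C1 is a bare methylene end, while C4 carries a methyl group and a cyanomethyl group. As drawn, from left to right, this step is a 1,3-dipolar cycloaddition of a nitrile sulfide to an alkene. What must change? C2-C1 and S7-C4 form, C2-N3 drops to a double bond, and C1-C4 drops to a single bond. The product is a five-membered ring.

How high should the climb be, judging from these groups alone? The forecaster reasoned that the phenyl group would stabilise the dipole and so raise the barrier slightly. It thought that the cyanomethyl group should lower the empty orbital of the alkene and help the dipole. The methyl group and the quaternary centre at C4 were expected to add some cost. And how much energy should the step release? The forecaster argued that a weak sulfur-nitrogen linkage and a pi bond of the alkene would be traded for two new sigma bonds, but it was mistaken about the linkage: N3-S7 stays in the ring, and the dipole gives up a pi bond of C2-N3 instead. It reasoned that the dipole was a fragile species. The new carbon-sulfur bond was thought to be weaker than a carbon-oxygen bond would be, and that should temper the release.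

Before any number can answer, what does the word barrier mean? Here, unless something else is named, an energy here is an electronic energy at ωB97M-V/def2-TZVP on geometries from B3LYP-D3(BJ)/def2-SVP in the gas phase and a barrier is counted from the separated molecules. For this saddle point the calculation arrives at a barrier that comes to 10.4 kcal/mol in electronic energy above the separated molecules at ωB97M-V/def2-TZVP//B3LYP-D3(BJ)/def2-SVP in the gas phase. Concerning the height of the climb, the blind forecast of 15.0 kcal/mol for the barrier in electronic energy above the separated molecules at ωB97M-V/def2-TZVP//B3LYP-D3(BJ)/def2-SVP in the gas phase came out 4.6 kcal/mol too high.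

Does that height depend on the method applied to fixed structures? With the saddle point and the minima on both sides kept as optimised at B3LYP-D3(BJ)/def2-SVP, the barrier in electronic energy above the separated molecules in the gas phase comes to 5.4 kcal/mol at B3LYP-D3(BJ)/def2-SVP, 9.9 kcal/mol at M06-2X/6-31G(d), 12.0 kcal/mol at M06-2X/def2-TZVP and 10.4 kcal/mol at ωB97M-V/def2-TZVP. How large is each departure from the level that supplied the geometries? With B3LYP-D3(BJ)/def2-SVP as the reference, M06-2X/6-31G(d)//B3LYP-D3(BJ)/def2-SVP gives a barrier, counted from the separated molecules, that is 4.5 kcal/mol higher, in electronic energy in the gas phase. In the same way, with B3LYP-D3(BJ)/def2-SVP as the reference, M06-2X/def2-TZVP//B3LYP-D3(BJ)/def2-SVP gives a barrier, counted from the separated molecules, that is 6.6 kcal/mol higher, in electronic energy in the gas phase.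

Where does the step lead? The path ends with a reaction energy that comes to -36.9 kcal/mol in electronic energy between the minima at the two ends of the path at B3LYP-D3(BJ)/def2-SVP in the gas phase. The same two minima also show a reaction energy that comes to -46.6 kcal/mol in electronic energy between the minima at the two ends of the path at ωB97M-V/def2-TZVP//B3LYP-D3(BJ)/def2-SVP in the gas phase. The separate molecules show a reaction energy that comes to -52.1 kcal/mol in electronic energy between the separate, relaxed molecules of the two sides at ωB97M-V/def2-TZVP//B3LYP-D3(BJ)/def2-SVP in the gas phase. The blind forecast of -46.0 kcal/mol for the reaction energy in electronic energy between the separate, relaxed molecules of the two sides at ωB97M-V/def2-TZVP//B3LYP-D3(BJ)/def2-SVP in the gas phase came out 6.1 kcal/mol too high.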